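How does `O=C=C(F)F` join `C#CCOC(F)(F)F`, and which way round does the ring close?

Start with the bonds that have to be made, and name them by their atoms. In `O=[C:9]=[C:1](F)F`, C9 carries the oxygen and C1 carries the two fluorines, and the two carbons are joined by a double bond. In `FC(F)(F)OC[C:8]#[CH:5]`, C5 carries the hydrogen and C8 carries the methylene group with its trifluoromethoxy group, and the two carbons are joined by a triple bond. To close a ring, each of C1 and C9 must bond to one of C5 and C8, and there are two ways to pair them.

On the unsubstituted carbon to carbonyl carbon path, C9-C5 forms and C1-C8 forms: `O=[C:9]=[C:1](F)F.FC(F)(F)OC[C:8]#[CH:5]>>O=[C:9]1[C:1](F)(F)[C:8](COC(F)(F)F)=[CH:5]1`. On the substituted carbon to carbonyl carbon path the partners swap, with C9-C8 and C1-C5 as the new bonds: `O=[C:9]=[C:1](F)F.FC(F)(F)OC[C:8]#[CH:5]>>O=[C:9]1[C:1](F)(F)[CH:5]=[C:8]1COC(F)(F)F`. On either path C1-C9 drops to a single bond, and C5-C8 ends up as a double bond. Each product holds a four-membered ring. The two products differ in one place: the carbon with the side chain stands next to C1 in one and next to C9 in the other.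

One convention for what comes: the bond orders are of Wiberg's kind, in the IAO basis and the charges are IAO charges, at B3LYP-D3(BJ)/def2-SVP. Now the open questions. How far along is each transition state? How high is each barrier? Can the two barriers be told apart? Which new bond has come further on each path, and how does charge sit on C5 and C8?

Take the position of the saddle points along the paths: the transition state is early in both paths. Now their height. Before any energy comes in, note that unless something else is named, barriers are counted from the separated molecules and given in electronic energy, in the gas phase, at ωB97M-V/def2-TZVP//B3LYP-D3(BJ)/def2-SVP. Both paths start from the same two molecules. Side by side, the barrier in electronic energy above the separated molecules at ωB97M-V/def2-TZVP//B3LYP-D3(BJ)/def2-SVP in the gas phase on the substituted carbon to carbonyl carbon path, 9.3 kcal/mol, and that on the unsubstituted carbon to carbonyl carbon path, 10.1 kcal/mol, are about the same. As a single gap, the barrier in electronic energy above the separated molecules at ωB97M-V/def2-TZVP//B3LYP-D3(BJ)/def2-SVP in the gas phase of the unsubstituted carbon to carbonyl carbon path and that of the substituted carbon to carbonyl carbon path lie 0.8 kcal/mol apart, which counts as about the same. Does that leave one path ahead? The substituted carbon to carbonyl carbon path and the unsubstituted carbon to carbonyl carbon path lie too close to name a winner.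

That brings us to the structures of the two saddle points. Which of the two new bonds has come further on the path that pairs C9 with C5? At the transition state of the unsubstituted carbon to carbonyl carbon path, C9-C5 is further along than C1-C8. And on the path that pairs C9 with C8? C9-C8 is further along than C1-C5 at the transition state of the substituted carbon to carbonyl carbon path. How do the two saddle points compare on C1 and C9? The two paths are about the same in the mean share of their change in bond order that the two forming bonds have made, the charge on C1, the charge on C9 and the synchronicity, all at the transition state.

Turn then to C5 and C8, the two carbons that swap partners between the paths. The calculation places -0.16 e on C5 at the transition state of the unsubstituted carbon to carbonyl carbon path and 0.04 e on C8. The rival saddle point shows -0.11 e on C5 at the transition state of the substituted carbon to carbonyl carbon path and 0.00 e on C8.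

And the products, once each ring is closed? The reaction energy in electronic energy between the separate, relaxed molecules of the two sides at ωB97M-V/def2-TZVP//B3LYP-D3(BJ)/def2-SVP in the gas phase on the substituted carbon to carbonyl carbon path, -74.1 kcal/mol, and that on the unsubstituted carbon to carbonyl carbon path, -74.3 kcal/mol, are about the same. What do the barriers look like with the energies from the method that optimised the geometries? The barrier in electronic energy above the separated molecules at B3LYP-D3(BJ)/def2-SVP in the gas phase on the substituted carbon to carbonyl carbon path, 4.7 kcal/mol, and that on the unsubstituted carbon to carbonyl carbon path, 4.7 kcal/mol, are about the same.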